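`O=[C:6]1[CH:1]=[CH:4][C@@:7]1(F)c1ccco1`

Student: In this four-membered ketone with a fluorine on it, which bonds are gone on the product side and which are new?

Tutor: Start with the drawing, where a fluorine and a furan ring sit on C7 and the carbonyl oxygen sits on C6: `O=[C:6]1[CH:1]=[CH:4][C@@:7]1(F)c1ccco1>>O=[C:6]=[CH:1]/[CH:4]=[C:7](/F)c1ccco1`. The step drawn here, read from left to right, is an electrocyclic ring opening of a cyclobutenone to a vinylketene. On the left stands the cyclobutenone, a ring of four carbons: C6 is its carbonyl carbon, C1 and C4 are the two hydrogen-bearing carbons of its double bond, and C7 is its stereocentre. On the right stands the vinylketene, an open chain of the same atoms, running from the oxygen through C6, C1 and C4 to C7. C6-C7 breaks, and the four-membered ring is gone with it. No pair of atoms that was apart on the left is bonded on the right. C6-C1 rises to a double bond, and C6 becomes the central carbon of the ketene. C4-C7 rises to a double bond as well, and C1-C4 drops to a single bond. The new double bond at C7 is drawn with the fluorine opposite C1 across C4-C7, and the stereocentre of the left side is gone.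

A reaction energy here is the product side's energy less the reactant side's, taken between the minima at the two ends of the path; in this class one molecule becomes another; the geometries, the harmonic frequencies and the energies all come from one level, B3LYP-D3(BJ)/def2-SVP in the gas phase. This step's reaction energy is -12.9 kcal/mol in electronic energy and -13.4 kcal/mol with zero-point energy: a correction of -0.5 kcal/mol. Zero-point energy is what vibrations hold even at absolute zero; the number of molecules stays the same, so no free motion is traded for vibration: the correction comes from vibrations that have grown stiffer or softer. Leaving the class aside and counting all 550 computed steps in which one molecule becomes another, none larger than 23 non-hydrogen atoms, the middle one of the corrections is +0.3 kcal/mol; four in five stay between -1.0 kcal/mol and +2.1 kcal/mol; a step of an unknown class can go by its electronic reaction energy alone, give or take 1.8 kcal/mol. For the 127 steps counted in this class alone the correction has a median of -0.9 kcal/mol and spans -1.3 kcal/mol to -0.5 kcal/mol in four cases of five; this step lies at the upper end of that range. Knowing the class sharpens the estimate: take 0.9 kcal/mol off the electronic reaction energy of a further step to reach the one with zero-point energy, margin 0.4 kcal/mol, that range's farthest reach from its median; the margins told here describe the correction's spread, not the reaction energy's accuracy. Worked on this step, the rule by the count of molecules keeps -12.9 kcal/mol; computed: -13.4 kcal/mol; 0.5 kcal/mol apart, inside the count's margin of 1.8 kcal/mol. By the class's median, -12.9 kcal/mol less 0.9 kcal/mol, the estimate for this step is -13.8 kcal/mol: a gap of 0.4 kcal/mol to the computed -13.4 kcal/mol, inside the class's margin of 0.4 kcal/mol; on this step the class's rule is the closer of the two. This step's electronic reaction energy is better taken from ωB97M-V/def2-TZVP, which on the same geometries gives -5.6 kcal/mol.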